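How high is the barrier for this loss of carbon dioxide, and how much does that number shift from one level of theory to another?

Let us start with the drawn reactant, `COC(=O)[C:4]1=[CH:5][C@H:2]2C[C@@H](F)[C@@H:3]1[O:1][C:9]2=O`, and the groups on its reacting atoms. C4 carries the methyl ester group and is double-bonded to C5. C3 stands next to C4 and carries the ring oxygen O1. C2 stands next to C5 and carries the carbonyl carbon C9. O1 and C9 are joined to each other, so these two atoms bridge C3 and C2 across a six-membered carbon ring. The fluorine is on the ring carbon next to C3, and a methylene group links that carbon to C2.

Now set the two sides next to each other: `COC(=O)[C:4]1=[CH:5][C@H:2]2C[C@@H](F)[C@@H:3]1[O:1][C:9]2=O>>COC(=O)[C:4]1=[CH:3][C@H](F)C[CH:2]=[CH:5]1.O=[C:9]=[O:1]`. As drawn, from left to right, this step is a retro-Diels-Alder loss of carbon dioxide from the bicyclic adduct of a 2-pyrone and an alkene. Two bonds break, C2-C9 and C3-O1. Reading the drawings further, C2-C5 rises to a double bond and C4-C3 rises to a double bond. C5-C4 drops to a single bond, and O1-C9 rises to a double bond in the carbon dioxide.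

Two questions are open now. How high does the saddle point lie above the reactant, and does the step release energy or cost energy? The saddle point and the minima on both sides were optimised at B3LYP-D3(BJ)/def2-SVP, and each further level below is a single point on those structures. Here the level is B3LYP-D3(BJ)/def2-SVP in the gas phase, energies are told in electronic energy and a barrier is measured from the reactant at its lowest located minimum, save where something else is named.

For this step the calculation finds a barrier that comes to 32.8 kcal/mol above the reactant at its lowest located minimum, in electronic energy at B3LYP-D3(BJ)/def2-SVP in the gas phase. Between the two ends of the step it finds a reaction energy of -2.6 kcal/mol between the separate, relaxed molecules of the two sides, in electronic energy at B3LYP-D3(BJ)/def2-SVP in the gas phase.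

Next, take the level that differs only in its basis set, B3LYP-D3(BJ)/def2-TZVP. On the same structures, this step has a barrier that comes to 29.9 kcal/mol above the reactant at its lowest located minimum, in electronic energy at B3LYP-D3(BJ)/def2-TZVP//B3LYP-D3(BJ)/def2-SVP in the gas phase. Its two ends are separated by a reaction energy of -9.2 kcal/mol between the separate, relaxed molecules of the two sides, in electronic energy at B3LYP-D3(BJ)/def2-TZVP//B3LYP-D3(BJ)/def2-SVP in the gas phase. Put against the starting level, from B3LYP-D3(BJ)/def2-SVP to B3LYP-D3(BJ)/def2-TZVP//B3LYP-D3(BJ)/def2-SVP the barrier, counted from the reactant at its lowest located minimum, falls by 2.9 kcal/mol; both barriers are in electronic energy in the gas phase.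

What comes out with another functional and another basis set, at M06-2X/6-31G(d)? Here the step has a barrier that comes to 41.6 kcal/mol above the reactant at its lowest located minimum, in electronic energy at M06-2X/6-31G(d)//B3LYP-D3(BJ)/def2-SVP in the gas phase, and its two ends are separated by a reaction energy of 3.1 kcal/mol between the separate, relaxed molecules of the two sides, in electronic energy at M06-2X/6-31G(d)//B3LYP-D3(BJ)/def2-SVP in the gas phase. Against the starting level, from B3LYP-D3(BJ)/def2-SVP to M06-2X/6-31G(d)//B3LYP-D3(BJ)/def2-SVP the barrier, counted from the reactant at its lowest located minimum, rises by 8.8 kcal/mol; both barriers are in electronic energy in the gas phase.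

The last level assigns the step a barrier that comes to 39.0 kcal/mol above the reactant at its lowest located minimum, in electronic energy at ωB97M-V/def2-TZVP//B3LYP-D3(BJ)/def2-SVP in the gas phase, along with a reaction energy of -1.9 kcal/mol between the separate, relaxed molecules of the two sides, in electronic energy at ωB97M-V/def2-TZVP//B3LYP-D3(BJ)/def2-SVP in the gas phase. Against the starting level, from B3LYP-D3(BJ)/def2-SVP to ωB97M-V/def2-TZVP//B3LYP-D3(BJ)/def2-SVP the barrier, counted from the reactant at its lowest located minimum, rises by 6.2 kcal/mol; both barriers are in electronic energy in the gas phase.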